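Begin with me at the reactant end of the path, where every bond is still as it stands in the drawing. You have two molecules here, `C=[S+][O-]` and `C#Cc1ccc([N+](=O)[O-])cc1`, and with labels on the reacting atoms the step is drawn as `[CH2:7]=[S+:9][O-:6].O=[N+]([O-])c1ccc([C:5]#[CH:3])cc1>>O=[N+]([O-])c1ccc([C:5]2=[CH:3][O:6][S:9][CH2:7]2)cc1`.

Take the molecule with the sulfur. C7 is a methylene end, joined by a double bond to S9, and S9 carries O6. The drawing puts a formal positive charge on S9 and a formal negative charge on O6. Now take the other molecule, a benzene ring with a nitro group on one side and the alkyne opposite it. C5 is the alkyne carbon attached to the ring, C3 is the terminal alkyne carbon and bears the hydrogen, and the two are joined by a triple bond.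

What kind of step is this? The step drawn here, read from left to right, is a 1,3-dipolar cycloaddition of a sulfine (a thiocarbonyl oxide) to an alkyne.

Now compare the two sides of the arrow, and do it bond by bond. Two bonds form, C7-C5 and O6-C3. The new ring holds five atoms, and going round it you meet C5, C3, O6, S9 and C7. C7-S9 drops to a single bond. C5-C3 drops to a double bond. The formal charges on S9 and O6 are gone in the product. That much you can read from the drawing alone. What it leaves open is the energy along the way and the place of the transition state.

As for the energies in this case, barriers are counted from the complex of the two partners; unless something else is named they are given in electronic energy, in the gas phase, at B3LYP-D3(BJ)/def2-SVP. As for the bonds, the bond orders are of Wiberg's kind, in the IAO basis.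

Keep your eye on two pairs of atoms, C7 with C5 and O6 with C3: 1% into the stretch of the path in which the bonds change, the electronic energy at B3LYP-D3(BJ)/def2-SVP in the gas phase stands at 10.4 kcal/mol above the complex of the two partners; C7-C5 is 2.73 Å long (bond order 0.05), O6-C3 is 2.35 Å long (0.09).

Where does the transition state lie? The transition state lies at 34% of the stretch of the path in which the bonds change. Judged by how far the bond changes have come, the transition state is early.

How high is that point? The calculation puts there a barrier in electronic energy above the complex of the two partners at B3LYP-D3(BJ)/def2-SVP in the gas phase that comes to 19.8 kcal/mol. Right beside it stands a barrier in electronic energy above the complex of the two partners at ωB97M-V/def2-TZVP//B3LYP-D3(BJ)/def2-SVP in the gas phase that comes to 27.3 kcal/mol.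

The path runs in one stage.

Now look again at C7-C5 and O6-C3: 96% into the stretch of the path in which the bonds change, the electronic energy at B3LYP-D3(BJ)/def2-SVP in the gas phase stands at 42.8 kcal/mol below the complex of the two partners; C7-C5 is 1.58 Å long (bond order 0.96), O6-C3 is 1.38 Å long (1.06).

At 96% of that stretch the path is not yet at its end: the energy there lies 16.5 kcal/mol above the minimum at the product end of the path. The calculation gives a reaction energy of -59.3 kcal/mol in electronic energy between the minima at the two ends of the path at B3LYP-D3(BJ)/def2-SVP in the gas phase. A basis as small as def2-SVP describes oxidised sulfur poorly. On the same geometries the more reliable ωB97M-V/def2-TZVP gives this step a reaction energy of -48.0 kcal/mol.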